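Two bonds have to be broken and two have to become double in `CN(C)C(=O)[C@:5]1(C)[CH2:6][O:1][C:9]1=O>>CN(C)C(=O)[C:5](C)=[C:9]=O.[CH2:6]=[O:1]`: C5-C6 and O1-C9 break, while C5-C9 and C6-O1 each rise to a double bond. The step drawn here, read from left to right, is a [2+2] cycloreversion of a beta-lactone to a ketene and a carbonyl compound. The starting material `CN(C)C(=O)[C@:5]1(C)[CH2:6][O:1][C:9]1=O` is built on a four-membered ring. Its ring atoms run C5, C6, O1, C9 and back to C5, and the four bonds of that ring are the four bonds just named. C9 carries a carbonyl oxygen outside the ring, and O1 links it to C6: C9 and O1 are the carbonyl carbon and the ring oxygen of a cyclic ester. C6 is a methylene carbon with two hydrogens, bonded to O1 and C5. C5 is a stereocentre as drawn: beyond its two ring bonds, to C6 and C9, it bears a methyl group and a dimethylamide group, attached through the amide carbonyl carbon. The bonds inside those two groups stay as drawn on both sides of the reaction. C5-C6 and O1-C9 share no atom and lie opposite each other in the ring. Cutting them leaves two fragments of two ring atoms each, C5 with C9 and C6 with O1. One fragment is the ketene `C[C:5](=[C:9]=O)C(=O)N(C)C`: C5 and C9 are doubly bonded, C9 keeps its oxygen, and C5 bears the methyl and dimethylamide groups and is not a stereocentre. The other is formaldehyde `[CH2:6]=[O:1]`, with C6 doubly bonded to O1 and its two hydrogens on C6. On geometries from B3LYP-D3(BJ)/def2-SVP throughout: electronic energies in the gas phase, with barriers from the reactant at its lowest located minimum. 62.6 kcal/mol at M06-2X/def2-TZVP, 62.8 kcal/mol at ωB97M-V/def2-TZVP: this step's barrier moves by +0.2 kcal/mol between the two. That move has a median of +0.7 kcal/mol in its class (164 steps computed alike) and runs from +0.1 kcal/mol to +1.6 kcal/mol in eight of ten: this step lies inside that span. The barrier at M06-2X/def2-TZVP with the class's median added came within 0.9 kcal/mol of the barrier at ωB97M-V/def2-TZVP in eight of ten or more of these steps: allow for as much on a next step of the class. For this step too the sum came within the allowance: 63.3 kcal/mol, 0.5 kcal/mol from its barrier at ωB97M-V/def2-TZVP; with nothing added the two barriers lie 0.2 kcal/mol apart; this step is itself among the 164 steps counted.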